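`C[C:4]1=[C:8](C2CCCC2)[CH2:5][C:3](=O)[O:1][CH2:7]1`

How far along its path does the saddle point of the step below lie, how does that position go with the reaction energy, inside its class and from class to class, and does this step go with its class?

A methyl group sits on C4 and a cyclopentyl group on C8, the two carbons of the ring double bond in the reaction `C[C:4]1=[C:8](C2CCCC2)[CH2:5][C:3](=O)[O:1][CH2:7]1>>C[C:4]([C:8](C1CCCC1)=[CH2:5])=[CH2:7].O=[C:3]=[O:1]`. The step drawn here, read from left to right, is a retro-hetero-Diels-Alder loss of carbon dioxide from a 3,6-dihydro-2-pyranone to a diene.

The reactant `C[C:4]1=[C:8](C2CCCC2)[CH2:5][C:3](=O)[O:1][CH2:7]1` is a six-membered ring of one oxygen and five carbons. Going round it from the ring oxygen O1, the next atom is C3, the carbonyl carbon, then comes the methylene carbon C5, then C8, then C4, then the methylene carbon C7, which is bonded to O1 again. C3 and O1 belong to the ester group of the ring. The two methylene carbons bear hydrogens and no other group. C5 stands between the carbonyl carbon and C8, the carbon with the cyclopentyl group. C7 stands between the ring oxygen and C4, the carbon with the methyl group.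

On the right stand two molecules, the diene `[CH2:7]=[C:4](C)[C:8](=[CH2:5])C1CCCC1` and carbon dioxide `O=C=O`. The diene keeps the methyl group on C4 and the cyclopentyl group on C8, its two inner carbons, and its two outer carbons, C5 and C7, are bare methylene ends.

Two bonds break: C5-C3 and C7-O1. They differ as drawn, for C5-C3 joins carbon to carbon and C7-O1 joins carbon to oxygen. These are the two bonds that tie C3 and O1 to the chain of four carbons. C5-C8 rises to a double bond. C4-C7 rises to a double bond. O1-C3 rises to a double bond. C8-C4 drops to a single bond. No hydrogen changes its place, and the carbonyl oxygen stays on C3. So C3 and O1 leave with that oxygen as carbon dioxide, and C5, C8, C4 and C7 remain as the chain of the diene.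

How far have the two breaking bonds come at the saddle point, and where does that stand among the steps of the class?

Energies are electronic, at B3LYP-D3(BJ)/def2-SVP in the gas phase, counted from the minimum at the reactant end of the path; how far a bond has come means the share made of its change in Wiberg bond order between the path's two ends. 38.2 kcal/mol up to the saddle point, +2.4 kcal/mol from end to end of the path. At the saddle point C5-C3 measures 1.73 Å (bond order 0.66) and C7-O1 measures 2.25 Å (bond order 0.25). On the mean the two breaking bonds have come 52% of their way at the saddle point; the 409 steps of its class computed alike show a median of 53%, eight of ten between 50% and 56%: this step lies inside that span. These steps split at their median reaction energy, -0.4 kcal/mol: the half with the lower reaction energies has its saddle points at a median of 53%, the other half at 54%: within a point of each other: in this class the two halves do not part; this step is of the half with the higher reaction energies. Three classes, computed alike and ordered by their median reaction energies, each with that median and, behind it, the median of how far the bonds have come at its saddle points: 410 steps of the kind a 1,3-dipolar cycloaddition of a nitrile sulfide to an alkene: -33.6 kcal/mol, 27%; 45 steps of the kind a 1,3-dipolar cycloaddition of an azimine to an alkene: -26.9 kcal/mol, 39%; this step's own class, 409 steps: -0.4 kcal/mol, 53%. Over the steps of this step's class the bond in C5-C3's place is the further along at the saddle point in 0 of every 100, the one in C7-O1's place in 100; in 0 the two are level or no call can be made; in this step C7-O1 is the further along. Within 3 points of the median of this step's class: there lie eight of ten or more of its steps, and so much a next step of the class has to allow for. At the more reliable ωB97M-V/def2-TZVP the median reaction energy for the 1,3-dipolar cycloaddition of a nitrile sulfide to an alkene would be about -44 kcal/mol in place of -33.6 kcal/mol.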